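What changes in each of the two reactions below, bond by bond, and what does the calculation give for each of them?

The first reaction is drawn as `CC(N)C(N)[CH2:8][NH2:7]>>CC(N)C(N)[C-:8]=[NH2+:7].[H][H]`, and the second reaction as `C[C@@H:9]([CH:11]=O)[CH2:12][C:1]#N>>C[CH:9]=[CH2:12].N#[C:1][CH:11]=O`. In each drawing the labels mark the atoms that react, and each label belongs to its own drawing alone.

The first reaction starts from a saturated chain of four carbons. A methyl group stands at one end, the two carbons next along each carry an amino group, and the other end is a methylene carbon, C8, which bears the third amino group through N7. The two hydrogens on that carbon are H8a and H8b. C8-H8a breaks and C8-H8b breaks, and H8a-H8b forms, which gives dihydrogen. C8-N7 rises to a double bond. As drawn, C8 then bears a formal negative charge and N7 a formal positive charge, while N7 keeps both of its hydrogens. What is there at the end that was absent at the start is dihydrogen and a chain end with a carbon-nitrogen double bond and two opposite formal charges. Every bond that changes sits at that chain end. At the transition state three of the four named atoms form a ring, and a bond that changes lies outside it. The methyl group and the two other amino groups are drawn alike on both sides of the arrow, and so are the hydrogens on the two inner carbons.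

Each barrier is counted from the minimum at the reactant end of the path; all stand at ωB97M-V/def2-TZVP on geometries from B3LYP-D3(BJ)/def2-SVP in the gas phase. Zero-point and thermal terms come from a frequency calculation at B3LYP-D3(BJ)/def2-SVP, at 298.15 K. The first reaction's barrier in kcal/mol: electronic energy 83.4; with zero-point energy 76.9; enthalpy 76.9; free energy (harmonic, 1 atm) 77.2; free energy (low modes after Grimme, 1 M) 77.1.

The second reaction starts from a molecule with a stereocentre at C9. This carbon bears a methyl group, a hydrogen, the formyl carbon C11 and the methylene carbon C12, and C12 in turn bears the cyano carbon C1. Here all the bonds that change join carbon to carbon. C9-C11 breaks and C12-C1 breaks, and C11-C1 forms. C9-C12 rises to a double bond. The cyano group, cut from C12, ends on C11, beside the oxygen of the formyl group. What is there at the end is propene, built from C9, C12 and the methyl group, and formyl cyanide, built from C11, C1 and their oxygen and nitrogen. C9 sits in a double bond at the end, and the stereocentre is gone. At the transition state C9, C11, C1 and C12 form a ring of four atoms. The carbon-oxygen double bond and the carbon-nitrogen triple bond are drawn alike on both sides of the arrow. Hydrogens sit on the methyl group, on C9, on C11 and on C12, and each stays on its carbon.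

From electronic energy to free energy, the second reaction's barrier in kcal/mol reads 87.6 (electronic energy), 84.8 (zero-point energy added), 84.8 (enthalpy), 85.5 (free energy, harmonic, 1 atm), 85.1 (free energy, low modes after Grimme, 1 M). From 1 atm to 1 M neither free-energy barrier moves: in each reaction one species becomes one saddle point. What is left of the last step once the standard state is set aside, -0.1 in the first reaction and -0.4 kcal/mol in the second, is the low modes' treatment after Grimme.

Read off the drawings, the two reactions share one outline of change: in each, two bonds break, one forms and one rises to a double bond. The atoms at those bonds are another matter. The changes of the first reaction gather at one carbon and its nitrogen neighbour, and its new bond joins two hydrogens. The changes of the second reaction run round four carbons, and its new bond joins two carbons. The first reaction keeps its chain of carbons whole and ends with formal charges in its drawing, whereas the second reaction cuts its chain of carbons and ends with neutral structures. Across the two drawings, in the first reaction a hydrogen is among the atoms whose bonds form or break, in the second reaction none is; both start from one molecule and end as more than one; the two are paired because their electronic barriers lie within 5.0 kcal/mol, their heavy atoms within three, they share no molecule and are not of one class. In electronic energy the second reaction's barrier is the higher by 4.2 kcal/mol, in free energy (low modes after Grimme, 1 M) by 8.0 kcal/mol: the gap has grown by 3.8 kcal/mol. Zero-point energy changes the first reaction's barrier less the second's by -3.7, the step to enthalpy by 0.0, the step to free energy by -0.4 and the last step by +0.3 kcal/mol; a plus raises the first reaction's barrier against the second's. No other step moves the gap as far as zero-point energy does; among pairs of this kind (a hydrogen at the changing bonds in one reaction alone; both from one molecule to more than one) chosen as this one is, computed alike, in which one step leads at all, it is that step in 81 of every 100. Adding zero-point energy moves the first reaction's barrier by -6.5 and the second reaction's by -2.8 kcal/mol: the first reaction's step is the lower.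

C8-H8a sits at the end of the chain as drawn, on the carbon that bears N7. As drawn, the first reaction starts with thirteen bonds to hydrogen, the second with seven. The first reaction has thirteen modes above 2,500 cm-1 in the reactant and eleven at the saddle point; the second has seven and seven; in both the first count equals the number of bonds to hydrogen atoms; the first reaction has two such modes fewer at its saddle point and two bonds to hydrogen that break, C8-H8a and C8-H8b; the second reaction has none fewer and none that breaks. The first reaction's zero-point step has -8.5 from the modes above 2,500 cm-1 and +2.0 kcal/mol from all other modes together, the second's +0.6 and -3.4 kcal/mol: the part of the modes above 2,500 cm-1 is the lower in the first reaction. The zero-point step is the lower where a hydrogen is among the atoms whose bonds form or break, as in 82 of 100 pairs of this kind; here every pair of the kind is counted, whichever step leads, and only the two zero-point steps are compared. The modes above 2,500 cm-1 are the stretches of the bonds to hydrogen; in the first reaction the two bonds to hydrogen that break have no such stretch at the saddle point, and these stretches' zero-point energy comes off the barrier; all other modes together close again 5.4 kcal/mol of the gap of 9.1 kcal/mol that the modes above 2,500 cm-1 put between the two zero-point steps.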